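`CC(=O)O/C(C)=[C:4]1/[CH2:9][C:1](=O)[O:6]1>>CC(=O)OC(C)=[C:4]=[CH2:9].O=[C:1]=[O:6]`

`C/C(OC(C)C)=[C:4]1\[CH2:9][C:1](=O)[O:6]1>>CC(OC(C)C)=[C:4]=[CH2:9].O=[C:1]=[O:6]`

The two reactions shown share their class: either one, taken from left to right as drawn, is a loss of carbon dioxide from a 4-alkylidene beta-lactone to an allene.

Both the acetoxy member and the isopropoxy member have one molecule on the left-hand side, a four-membered lactone ring with an exocyclic double bond, and two molecules on the right-hand side, an allene and carbon dioxide. The ring is built from the carbonyl carbon C1, the ring oxygen O6, the alkylidene carbon C4 and the methylene carbon C9. The bond changes are the same in the two members. C9-C1 breaks and O6-C4 breaks, so the ring is gone on the right-hand side. There C1 and O6 belong to carbon dioxide, and C1-O6 rises to a double bond. C9-C4 also rises to a double bond, which makes C4 the central carbon of the allene and C9 its methylene end. The changed group is the oxygen substituent: the acetoxy member carries an acetoxy group, the isopropoxy member an isopropoxy group. On the left-hand side this group sits on the exocyclic alkene carbon, which is doubly bonded to C4, and so it stands next to an atom whose bonds change. On the right-hand side it sits on the allene carbon at the end opposite C9, again next to C4, and carbon dioxide holds no part of it.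

Structures are not part of the comparison: reactants and products are the gas-phase ones in both media; only the medium changes; the reaction energies stay electronic and at B3LYP-D3(BJ)/def2-SVP; two reaction energies within 1.0 kcal/mol of each other are too close to call; otherwise the more negative one is named as the lower; both reaction energies are defined alike: the difference between the separate, relaxed molecules of the two sides, with the left-hand side subtracted.

For the reaction energy in the gas phase the calculation returns 1.2 kcal/mol for the acetoxy member and -0.1 kcal/mol for the isopropoxy member: the isopropoxy member is lower in reaction energy by 1.3 kcal/mol.

Taken in a conductor-like polarizable continuum model of acetonitrile, the reaction energy is 3.3 kcal/mol in the acetoxy member's case and 1.6 kcal/mol in the isopropoxy member's; the isopropoxy member's reaction energy is the lower of the two, by 1.7 kcal/mol.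

Subtracting the acetoxy member's reaction energy from the isopropoxy member's gives the energy of a formal exchange: the isopropoxy member's reaction forwards, the acetoxy member's backwards.

Between the gas phase and the conductor-like model of acetonitrile the shifts in reaction energy are +2.1 kcal/mol for the acetoxy member, +1.7 kcal/mol for the isopropoxy member; the difference was -1.3 kcal/mol and becomes -1.7 kcal/mol: a change of 0.4 kcal/mol.

In this class, where 51 pairs of 44 reactions are counted, a pair's difference changes by a median of 0.6 kcal/mol, against 1.4 kcal/mol for a reaction energy alone, both as sizes; in eight pairs out of ten the change is 1.2 kcal/mol or less; 29 pairs can be ranked in the gas phase, and in the conductor-like model of acetonitrile the ranking is unchanged in 22, reversed in none and lost, as too close, in 7; this pair is one of the pairs counted for the class.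

Looking ahead to the next pair of this class, carry the difference in the gas phase over unchanged; eight times out of ten the difference in the conductor-like model of acetonitrile lies within 1.2 kcal/mol of that; the ranking is kept in 22 of 29 ranked pairs; single reaction energies are shifted at least twice as much, 1.4 kcal/mol against 0.6 kcal/mol in the median; what is measured is the change of medium, not the error of the continuum model.

Carried over unchanged, this pair's difference would be off by 0.4 kcal/mol, within the 1.2 kcal/mol allowed; the isopropoxy member stays the lower member, in the gas phase and in the conductor-like model of acetonitrile.

How often such an estimate holds was counted on some computed cases of the class; for further cases it may hold less often.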